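I start with the drawing: `COC(=O)[C:6]1=[CH:4][C@H:7]2CC[C@@H:1]1[C:9]2=[O:5]>>COC(=O)[C:6]1=[CH:1]CC[CH:7]=[CH:4]1.[C-:9]#[O+:5]`. C9 is a carbonyl carbon with O5 on it. C9 bridges C1 and C7. C1 is bonded to C6, and C6 bears the ester group. C7 is bonded to C4, and C4 is the other end of the C4-C6 double bond. A two-carbon chain closes the ring between C1 and C7 on the far side. On the right, the ester group still stands on C6, and C9 and O5 have left as carbon monoxide.

Now the bookkeeping. Two bonds break, C7-C9 and C1-C9. C4-C6 drops to a single bond. C7-C4 rises to a double bond. C6-C1 rises to a double bond. C9-O5 rises to a triple bond. I commit to that reading of the drawing.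

The step drawn here, read from left to right, is a cheletropic loss of carbon monoxide from a cyclic ketone to a diene.

The forecaster judged this step easy. It reasoned that the bridged skeleton would relax when C9 left. The forecaster argued that a very stable fragment and a conjugated diene would ease the way. It expected a barrier well beneath that of an ordinary carbon-carbon cleavage. The forecaster expected a clearly exothermic reaction energy. It reasoned that the strong carbon-oxygen triple bond and the conjugated diene would pay for it.

So how high is the saddle point? I need a convention before I can answer. Energies are given in electronic energy at ωB97M-V/def2-TZVP//B3LYP-D3(BJ)/def2-SVP in the gas phase, unless something else is named, and a barrier is counted from the reactant at its lowest located minimum. The calculation finds a barrier of 35.5 kcal/mol in electronic energy above the reactant at its lowest located minimum at ωB97M-V/def2-TZVP//B3LYP-D3(BJ)/def2-SVP in the gas phase. The blind forecast of 18.0 kcal/mol for the barrier in electronic energy above the reactant at its lowest located minimum at ωB97M-V/def2-TZVP//B3LYP-D3(BJ)/def2-SVP in the gas phase was 17.5 kcal/mol too low.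

I keep the geometries and change the level. With the saddle point and the minima on both sides kept as optimised at B3LYP-D3(BJ)/def2-SVP, the barrier in electronic energy above the reactant at its lowest located minimum in the gas phase comes to 32.0 kcal/mol at B3LYP-D3(BJ)/def2-SVP, 29.4 kcal/mol at B3LYP-D3(BJ)/def2-TZVP, 32.8 kcal/mol at M06-2X/def2-TZVP, 36.5 kcal/mol at PBE0-D3(BJ)/def2-TZVP and 35.5 kcal/mol at ωB97M-V/def2-TZVP. I take the shifts one at a time, each against the geometry's own level. In electronic energy in the gas phase, the change from B3LYP-D3(BJ)/def2-SVP to B3LYP-D3(BJ)/def2-TZVP//B3LYP-D3(BJ)/def2-SVP lowers the barrier, counted from the reactant at its lowest located minimum, by 2.6 kcal/mol. The next one: in electronic energy in the gas phase, the change from B3LYP-D3(BJ)/def2-SVP to M06-2X/def2-TZVP//B3LYP-D3(BJ)/def2-SVP moves the barrier, counted from the reactant at its lowest located minimum, by 0.8 kcal/mol, which counts as about the same. And the third: in electronic energy in the gas phase, the change from B3LYP-D3(BJ)/def2-SVP to PBE0-D3(BJ)/def2-TZVP//B3LYP-D3(BJ)/def2-SVP raises the barrier, counted from the reactant at its lowest located minimum, by 4.5 kcal/mol.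

I change the medium now, with two continuum models for each of two solvents. Going from the gas phase to a conductor-like polarizable continuum model of acetonitrile at B3LYP-D3(BJ)/def2-SVP, in electronic energy, raises the barrier, counted from the reactant at its lowest located minimum, by 1.8 kcal/mol. The second model of that solvent comes next: going from the gas phase to the SMD (solvation model based on density) continuum model of acetonitrile at B3LYP-D3(BJ)/def2-SVP, in electronic energy, raises the barrier, counted from the reactant at its lowest located minimum, by 2.8 kcal/mol. Now I turn to the other solvent, with the same two models. Going from the gas phase to a conductor-like polarizable continuum model of toluene at B3LYP-D3(BJ)/def2-SVP, in electronic energy, moves the barrier, counted from the reactant at its lowest located minimum, by 1.0 kcal/mol, which counts as about the same. Then, going from the gas phase to the SMD (solvation model based on density) continuum model of toluene at B3LYP-D3(BJ)/def2-SVP, in electronic energy, raises the barrier, counted from the reactant at its lowest located minimum, by 2.1 kcal/mol.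

Where does the step lead? I go to the far end of the path. The step carries a reaction energy of 4.4 kcal/mol in electronic energy between the minima at the two ends of the path at ωB97M-V/def2-TZVP//B3LYP-D3(BJ)/def2-SVP in the gas phase. The geometry's level gives a reaction energy of 6.1 kcal/mol in electronic energy between the minima at the two ends of the path at B3LYP-D3(BJ)/def2-SVP in the gas phase. The separated molecules show a reaction energy of 6.7 kcal/mol in electronic energy between the separate, relaxed molecules of the two sides at ωB97M-V/def2-TZVP//B3LYP-D3(BJ)/def2-SVP in the gas phase. The blind forecast of -20.0 kcal/mol for the reaction energy in electronic energy between the separate, relaxed molecules of the two sides at ωB97M-V/def2-TZVP//B3LYP-D3(BJ)/def2-SVP in the gas phase was 26.7 kcal/mol too low.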